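Look at the two molecules before anything else. The diene `Cl/[CH:9]=[CH:8]\[CH:3]=[CH2:2]` carries a chlorine on its terminal carbon C9, while the other terminus, C2, is a plain methylene end. The alkene `O=C[CH:7]=[CH2:6]` has an aldehyde group next to C7, and C6 is again a methylene end. Which bonds must be made? C2-C7 forms and C9-C6 forms, and a ring of six carbons closes in `O=C[C@@H:7]1[CH2:2][CH:3]=[CH:8][C@@H:9](Cl)[CH2:6]1`. In the drawn structures C3-C8 rises to a double bond, while C2-C3, C8-C9 and C6-C7 drop to single bonds. The saddle point is endo, with the reacting atoms in a ring of six.

What would you say without a computer? The forecaster reasoned that three pi bonds are traded for two sigma bonds and one pi bond, so it expected a strongly exothermic step. It expected somewhat less energy to be released than in the parent case, because the carbon bearing chlorine should give up some conjugation. For the barrier, the forecaster argued that the aldehyde group would lower it relative to a plain alkene. The cis chlorine was expected to push the barrier up somewhat once the diene takes its reactive shape.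

Now you need a convention: energies are given in electronic energy at ωB97M-V/def2-TZVP//B3LYP-D3(BJ)/def2-SVP in the gas phase, unless something else is named, and a barrier is counted from the separated molecules. On that footing the saddle point has a barrier in electronic energy above the separated molecules at ωB97M-V/def2-TZVP//B3LYP-D3(BJ)/def2-SVP in the gas phase that comes to 22.3 kcal/mol. The blind forecast of 18.0 kcal/mol for the barrier in electronic energy above the separated molecules at ωB97M-V/def2-TZVP//B3LYP-D3(BJ)/def2-SVP in the gas phase came out 4.3 kcal/mol too low. The product side comes with a reaction energy of -46.8 kcal/mol in electronic energy between the separate, relaxed molecules of the two sides at ωB97M-V/def2-TZVP//B3LYP-D3(BJ)/def2-SVP in the gas phase. On this second quantity, the blind forecast of -40.0 kcal/mol for the reaction energy in electronic energy between the separate, relaxed molecules of the two sides at ωB97M-V/def2-TZVP//B3LYP-D3(BJ)/def2-SVP in the gas phase came out 6.8 kcal/mol too high.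

Is that the only barrier you can quote for this saddle point? Walk through the kinds of energy. As the first correction, going from electronic energy to electronic energy with zero-point energy at B3LYP-D3(BJ)/def2-SVP in the gas phase raises the barrier, counted from the separated molecules, by 2.1 kcal/mol. Next, going from electronic energy to enthalpy at B3LYP-D3(BJ)/def2-SVP in the gas phase raises the barrier, counted from the separated molecules, by 1.1 kcal/mol. Then comes the thermal step that counts for rates: going from electronic energy to free energy (harmonic, 1 atm) at B3LYP-D3(BJ)/def2-SVP in the gas phase raises the barrier, counted from the separated molecules, by 15.3 kcal/mol.

What about soft vibrations? In the treatment after Grimme, each vibration's entropy lies between that of a harmonic oscillator and that of a free rotor, closer to the rotor the softer the vibration, while zero-point energy and enthalpy stay harmonic. With it, the calculation yields a barrier in free energy (low modes after Grimme, 1 atm) above the separated molecules at ωB97M-V/def2-TZVP//B3LYP-D3(BJ)/def2-SVP in the gas phase that comes to 37.9 kcal/mol. Finally change the standard state, and the harmonic treatment leaves you with a barrier in free energy (harmonic, 1 M) above the separated molecules at ωB97M-V/def2-TZVP//B3LYP-D3(BJ)/def2-SVP in the gas phase that comes to 35.7 kcal/mol.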